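On the reactant side stand two small molecules, an alcohol with one carbon and an enamine whose double bond carries a methyl group at one end and an amino group at the other: `[OH:2][CH3:1].C/[CH:6]=[CH:4]\N>>[O:2]=[CH2:1].C[CH2:6][CH2:4]N`. As drawn, partner A is `[CH3:1][OH:2]`, which bears C1, O2, H1 and H2, and partner B is `C/[CH:6]=[CH:4]\N`, which bears C4 and C6. Two hydrogens cross over: H1-C4 and H2-C6 form, while C1-H1 and O2-H2 break. In the computed path, each end of the path is one complex in which the molecules lie side by side.

The IAO charges on the named atoms, at B3LYP-D3(BJ)/def2-SVP, in e, each at the reactant end of the path, at the transition state and at the product end: H1 0.10, 0.07, 0.08; C1 -0.16, -0.06, 0.15; O2 -0.54, -0.51, -0.34; H2 0.33, 0.21, 0.12; C6 -0.24, -0.28, -0.22; C4 -0.03, 0.03, -0.11.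

H2 is the hydroxyl hydrogen, bonded to O2 at the start and bound for the methyl-bearing alkene carbon C6; among the named atoms H2 has become more negative by 0.12 e on the way to the transition state, more than any other. The alkene carbons C4 and C6 both belong to the enamine, and the calculation finds that partner B as a whole bears a net charge of +0.12 e at the transition state: it has given up that much negative charge to the other partner. The larger part of the shift in charge on the named atoms takes place after the transition state.

Again reactant end, transition state, product end of the path: the Wiberg orders (IAO basis, at B3LYP-D3(BJ)/def2-SVP) of the bonds that change: H1-C4 0.00, 0.30, 0.94; H2-C6 0.03, 0.62, 0.95; C1-H1 0.95, 0.64, 0.00; O2-H2 0.83, 0.28, 0.00; C1-O2 1.01, 1.31, 2.00; C4-C6 1.76, 1.20, 1.01.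

O2-H2 is the hydroxyl bond of the alcohol, and H1-C4 joins a hydrogen from the alcohol's carbon to the alkene carbon that holds the amino group; at the transition state O2-H2, which breaks, has gone through 66% of its change in bond order, the most among the bonds that form or break, and H1-C4, which forms, through 32%, the least. The six reacting atoms C1, O2, H2, C6, C4 and H1 make up a ring at the saddle point, and the transition state has a single imaginary frequency of 970i cm-1; of the stretching of the four forming and breaking bonds in that mode O2-H2 and H1-C4 make up the largest shares, 33% and 30%. For this double hydrogen transfer from the alcohol to the alkene carbons the calculation gives a 38.3 kcal/mol barrier in electronic energy above the separated molecules at ωB97M-V/def2-TZVP//B3LYP-D3(BJ)/def2-SVP in the gas phase.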